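`CO[C@H]1[C@@H](C)[C@:3]2(c3ccccn3)[N:7]=[N:5][C@H:6]1[N:8]=[N:4]2`

I start at the two bridgeheads. C3 carries a pyridine ring, joined through the carbon next to the ring nitrogen. C6 carries a hydrogen. Beside C3 stands a ring carbon with a methyl group, and beside C6 a ring carbon with a methoxy group. Those two carbons form one bridge between C3 and C6. N5 and N7 form another, with a double bond between them. N4 and N8 form the third, also double-bonded. C3 holds N4 and N7, and C6 holds N5 and N8.

Now the step as drawn: `CO[C@H]1[C@@H](C)[C@:3]2(c3ccccn3)[N:7]=[N:5][C@H:6]1[N:8]=[N:4]2>>CO[C@H]1[C@@H](C)[C:3](c2ccccn2)=[N:7][N:5]=[CH:6]1.[N:8]#[N:4]`.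

C3-N4 breaks. N8-C6 breaks. That releases N4 and N8 as one molecule of dinitrogen. C3-N7 rises to a double bond, and so does C6-N5. N5-N7 drops to a single bond, and N4-N8 rises to a triple bond. A six-membered ring stays behind, with the methyl and methoxy groups still on it.

As drawn, from left to right, this step is a retro-Diels-Alder loss of dinitrogen from the bridged adduct of an azine and an alkene or allene.

The saddle point and the minima on both sides were optimised at B3LYP-D3(BJ)/def2-SVP. I keep those geometries. Every other level is a single point on them. How high is the barrier to this step? How far does that number differ from level to level? I settle the convention now: what follows is electronic energy at B3LYP-D3(BJ)/def2-SVP in the gas phase, with each barrier counted from the reactant at its lowest located minimum, wherever nothing else is named.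

I begin with the level that differs in basis set alone. From B3LYP-D3(BJ)/def2-SVP to B3LYP-D3(BJ)/def2-TZVP//B3LYP-D3(BJ)/def2-SVP the barrier, counted from the reactant at its lowest located minimum, falls by 1.2 kcal/mol; both barriers are in electronic energy in the gas phase. Now I change the functional and keep that basis set. From B3LYP-D3(BJ)/def2-SVP to PBE0-D3(BJ)/def2-TZVP//B3LYP-D3(BJ)/def2-SVP the barrier, counted from the reactant at its lowest located minimum, rises by 2.7 kcal/mol; both barriers are in electronic energy in the gas phase. One more functional on the same basis set. From B3LYP-D3(BJ)/def2-SVP to ωB97X-D/def2-TZVP//B3LYP-D3(BJ)/def2-SVP the barrier, counted from the reactant at its lowest located minimum, rises by 3.4 kcal/mol; both barriers are in electronic energy in the gas phase.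

I have the shifts, and I write down the barriers themselves in the same order. In the calculation, the barrier in electronic energy above the reactant at its lowest located minimum in the gas phase, always with the saddle point and the minima on both sides as optimised at B3LYP-D3(BJ)/def2-SVP, comes to 10.0 kcal/mol at B3LYP-D3(BJ)/def2-SVP, 8.8 kcal/mol at B3LYP-D3(BJ)/def2-TZVP, 12.7 kcal/mol at PBE0-D3(BJ)/def2-TZVP and 13.4 kcal/mol at ωB97X-D/def2-TZVP.

What does the whole step give, from the bridged adduct to the six-membered ring and dinitrogen? I take the levels in the same order again. The calculation gives a reaction energy that comes to -38.1 kcal/mol between the separate, relaxed molecules of the two sides, in electronic energy at B3LYP-D3(BJ)/def2-SVP in the gas phase. Next I note a reaction energy that comes to -43.4 kcal/mol between the separate, relaxed molecules of the two sides, in electronic energy at B3LYP-D3(BJ)/def2-TZVP//B3LYP-D3(BJ)/def2-SVP in the gas phase. Then I write a reaction energy that comes to -33.4 kcal/mol between the separate, relaxed molecules of the two sides, in electronic energy at PBE0-D3(BJ)/def2-TZVP//B3LYP-D3(BJ)/def2-SVP in the gas phase. I close the list with a reaction energy that comes to -41.6 kcal/mol between the separate, relaxed molecules of the two sides, in electronic energy at ωB97X-D/def2-TZVP//B3LYP-D3(BJ)/def2-SVP in the gas phase.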